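`C=C/[CH:7]=[N+:4](\C)[CH2-:1].C/[CH:5]=[CH:2]/CO`

Two bonds have to be made in this case, C7-C5 and C1-C2, and the reaction as drawn is `C=C/[CH:7]=[N+:4](\C)[CH2-:1].C/[CH:5]=[CH:2]/CO>>C=C[C@@H:7]1[N:4](C)[CH2:1][C@H:2](CO)[C@H:5]1C`. Both are new carbon-carbon bonds. No bond is drawn as breaking outright. C7-N4 drops to a single bond, and C5-C2 drops to a single bond. N4-C1 is drawn single on both sides of the arrow.

One partner, `C=C/[CH:7]=[N+:4](\C)[CH2-:1]`, carries a formal positive charge on N4 and a formal negative charge on C1, the methylene end. N4 also bears a methyl group, and C7 bears a vinyl group. The other partner, `C/[CH:5]=[CH:2]/CO`, is an alkene in which C5 bears a methyl group and C2 a hydroxymethyl group. C7, N4 and C1 make up the three-atom unit of the ylide, and C5 and C2 the two-atom unit of the alkene. The product `C=C[C@@H:7]1[N:4](C)[CH2:1][C@H:2](CO)[C@H:5]1C` is drawn with a five-membered ring and with no formal charges. In that ring N4 stands between C1 and C7, C1 is joined to C2, C7 is joined to C5, and C2 is joined to C5. The drawing fixes a configuration at C7, C2 and C5.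

The step drawn here, read from left to right, is a 1,3-dipolar cycloaddition of an azomethine ylide to an alkene. The transition state treated in this discussion is the exo one, with the methyl group on C5 as the reference group.

By bond order is meant the Wiberg bond order in the IAO basis, by charge the IAO charge. What the drawing leaves open is where the transition state lies, how high it stands and how far the two new bonds have come there. Unless the sentence names something else, read every energy as electronic energy at B3LYP-D3(BJ)/def2-SVP in the gas phase and every barrier as measured from the complex of the two partners. The path has a single stage.

On this path the atoms to watch are C7 and C5 in one pair, C1 and C2 in the other. The point at 2% of the stretch of the path in which the bonds change has an electronic energy at B3LYP-D3(BJ)/def2-SVP in the gas phase of 4.8 kcal/mol above the complex of the two partners, with 2.84 Å for C7-C5 (bond order 0.06), 2.85 Å for C1-C2 (0.07).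

Where does the transition state lie? The transition state is reached at 38% of the stretch of the path in which the bonds change. How high does it stand? The calculation gives an 8.3 kcal/mol barrier at B3LYP-D3(BJ)/def2-SVP in the gas phase, in electronic energy, above the complex of the two partners. Beside it stands an 8.4 kcal/mol barrier at ωB97M-V/def2-TZVP//B3LYP-D3(BJ)/def2-SVP in the gas phase, in electronic energy, above the complex of the two partners.

How far have the two forming bonds come there in bond order? At the transition state the two forming bonds stand, on average, at 26% of their change in bond order; under 40% counts as early and over 60% as late, so it is early; the per cent of the stretch measures something else, the place on the way. At that saddle point the pairs C7 and C5, C1 and C2 are again the ones to read. The point at 38% of the stretch of the path in which the bonds change has an electronic energy at B3LYP-D3(BJ)/def2-SVP in the gas phase of 8.3 kcal/mol above the complex of the two partners, with 2.51 Å for C7-C5 (bond order 0.22), 2.34 Å for C1-C2 (0.29). From the point at 38% of that stretch the energy has 52.2 kcal/mol yet to fall to the minimum at the product end of the path. The step has a reaction energy of -43.9 kcal/mol at B3LYP-D3(BJ)/def2-SVP in the gas phase, in electronic energy, between the minima at the two ends of the path. For steps much like this one the more reliable ωB97M-V/def2-TZVP puts the reaction energy about 10 kcal/mol lower than B3LYP-D3(BJ)/def2-SVP does, which would make it about -54 kcal/mol for this step.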